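`C[N:7](/[N:8]=[NH+:5]\[CH2-:3])[C:9](N)=O`

Student: If I quote a barrier for this rearrangement, how much does the number depend on the level at which it is evaluated?

Tutor: Let us begin with the bonds. C3-C9 forms and C9-N7 breaks. You can read both off the whole reaction, `C[N:7](/[N:8]=[NH+:5]\[CH2-:3])[C:9](N)=O>>C/[N:7]=[N:8]/[NH:5][CH2:3][C:9](N)=O`. In the reactant `C[N:7](/[N:8]=[NH+:5]\[CH2-:3])[C:9](N)=O` the carbonyl carbon C9 sits on N7, which also carries a methyl group. N7 is joined to N8, N8 to N5, and N5 to the terminal methylene carbon C3. C3 is drawn with a negative formal charge and N5 with a positive one. In the product `C/[N:7]=[N:8]/[NH:5][CH2:3][C:9](N)=O` the amide carbon C9 has left N7 and is attached to C3, and both formal charges are gone. As drawn, C3-N5 is a single bond on both sides of the arrow. The double bond of the drawing has moved along the chain of nitrogens, so that N8-N7 rises to a double bond.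

Now count the atoms that take part: C3, N5, N8, N7 and C9. At the saddle point these reacting atoms form a ring of five, with C9 passing from one end of the chain to the other.

The saddle point and the minima on both sides of it were optimised at B3LYP-D3(BJ)/def2-SVP in the gas phase. Each of the remaining levels is a single point on those geometries. That leaves several questions open. How high is the barrier at the level of the geometries? What does each of the remaining levels make of the same climb? How much energy is set free between the two minima? And by how much does each level move the barrier?

Before any energy, one convention: unless something else is named, an energy here is an electronic energy at B3LYP-D3(BJ)/def2-SVP in the gas phase, and a barrier is counted from the minimum at the reactant end of the path.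

For the climb, the calculation gives that on the geometries optimised at B3LYP-D3(BJ)/def2-SVP, the saddle point's and those of the minima on both sides, the barrier in electronic energy above the minimum at the reactant end of the path in the gas phase comes to 20.8 kcal/mol at B3LYP-D3(BJ)/def2-SVP, 21.6 kcal/mol at B3LYP/def2-SVP, 23.0 kcal/mol at M06-2X/def2-TZVP and 21.3 kcal/mol at ωB97M-V/def2-TZVP.

Next come the reaction energies, in the same order of levels. The calculation gives a reaction energy in electronic energy between the minima at the two ends of the path at B3LYP-D3(BJ)/def2-SVP in the gas phase that comes to -28.1 kcal/mol. With the dispersion term left out, it gives a reaction energy in electronic energy between the minima at the two ends of the path at B3LYP/def2-SVP//B3LYP-D3(BJ)/def2-SVP in the gas phase that comes to -29.0 kcal/mol. The third level yields a reaction energy in electronic energy between the minima at the two ends of the path at M06-2X/def2-TZVP//B3LYP-D3(BJ)/def2-SVP in the gas phase that comes to -27.9 kcal/mol. The fourth yields a reaction energy in electronic energy between the minima at the two ends of the path at ωB97M-V/def2-TZVP//B3LYP-D3(BJ)/def2-SVP in the gas phase that comes to -30.3 kcal/mol.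

Now the shifts of the barrier. On the dispersion term, the calculation finds that at B3LYP-D3(BJ)/def2-SVP, in electronic energy, the D3(BJ) dispersion term moves the barrier, counted from the minimum at the reactant end of the path, by 0.8 kcal/mol, which counts as about the same. For the next level, set against B3LYP-D3(BJ)/def2-SVP, M06-2X/def2-TZVP//B3LYP-D3(BJ)/def2-SVP raises the barrier, counted from the minimum at the reactant end of the path, by 2.2 kcal/mol, both in electronic energy in the gas phase. For the remaining one, set against B3LYP-D3(BJ)/def2-SVP, ωB97M-V/def2-TZVP//B3LYP-D3(BJ)/def2-SVP moves the barrier, counted from the minimum at the reactant end of the path, by 0.5 kcal/mol, which counts as about the same, both in electronic energy in the gas phase.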